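`COC(=O)[N:2]=[N+:7]=[N-:4].COC(OC)/[CH:9]=[CH:8]\C`

Notes on this one, drawing first. N2 carries the ester group, C9 carries the acetal group with its two methoxy arms, and C8 carries a methyl group; C8 and C9 are the two ends of the cis double bond. The reaction as drawn: `COC(=O)[N:2]=[N+:7]=[N-:4].COC(OC)/[CH:9]=[CH:8]\C>>COC(=O)[N:2]1[N:7]=[N:4][C@@H:9](C(OC)OC)[C@H:8]1C`. As drawn, from left to right, this step is a 1,3-dipolar cycloaddition of an azide to an alkene. Two new bonds form, N2-C8 and N4-C9. C8-C9 drops to a single bond, and N2-N7 drops to a single bond as well. The drawn product has a five-membered ring of N2, N7, N4, C9 and C8.

How high should this be? The forecaster reasoned that the ester group would pull electron density out of the azide and keep the barrier down. The forecaster judged that neither substituent would polarise the addition strongly. It thought an addition of this kind would be intrinsically slow. The forecaster expected the cis alkene and its acetal group to add some cost at the transition state. For the overall energy, two pi bonds becoming two sigma bonds should release energy. The forecaster thought the cis methyl and acetal groups on the new ring would take some of that gain back. It expected a loss of the azide's delocalization with the carbonyl to do the same, but that premise is mistaken, since the lone pair on N2 stays conjugated with the carbonyl in the product. The single remaining nitrogen-nitrogen pi bond should also cost something.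

Now the numbers: what follows is electronic energy at ωB97M-V/def2-TZVP on geometries from B3LYP-D3(BJ)/def2-SVP in the gas phase, with each barrier counted from the separated molecules, wherever nothing else is named. The calculation places the saddle point at a 19.0 kcal/mol barrier at ωB97M-V/def2-TZVP//B3LYP-D3(BJ)/def2-SVP in the gas phase, in electronic energy, above the separated molecules. The blind forecast of 23.0 kcal/mol for the barrier in electronic energy above the separated molecules at ωB97M-V/def2-TZVP//B3LYP-D3(BJ)/def2-SVP in the gas phase was 4.0 kcal/mol too high.

Next, the kind of energy. Adding zero-point energy yields a 20.0 kcal/mol barrier at ωB97M-V/def2-TZVP//B3LYP-D3(BJ)/def2-SVP in the gas phase, in electronic energy with zero-point energy, above the separated molecules. Enthalpy brings a 19.5 kcal/mol barrier at ωB97M-V/def2-TZVP//B3LYP-D3(BJ)/def2-SVP in the gas phase, in enthalpy, above the separated molecules. Free energy comes out as a 33.6 kcal/mol barrier at ωB97M-V/def2-TZVP//B3LYP-D3(BJ)/def2-SVP in the gas phase, in free energy (harmonic, 1 atm), above the separated molecules. Treating the low modes gives a 34.3 kcal/mol barrier at ωB97M-V/def2-TZVP//B3LYP-D3(BJ)/def2-SVP in the gas phase, in free energy (low modes after Grimme, 1 atm), above the separated molecules. The standard state of a free energy for dissolved species is unit molar concentration of each species, in place of unit pressure. On that footing the low-mode treatment gives a 32.4 kcal/mol barrier at ωB97M-V/def2-TZVP//B3LYP-D3(BJ)/def2-SVP in the gas phase, in free energy (low modes after Grimme, 1 M), above the separated molecules. The harmonic treatment there gives a 31.7 kcal/mol barrier at ωB97M-V/def2-TZVP//B3LYP-D3(BJ)/def2-SVP in the gas phase, in free energy (harmonic, 1 M), above the separated molecules.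

Then the zero of the count. Starting from the complex, the climb is a 24.6 kcal/mol barrier at ωB97M-V/def2-TZVP//B3LYP-D3(BJ)/def2-SVP in the gas phase, in electronic energy, above the complex of the two partners. The free-energy count from that complex comes to a 26.1 kcal/mol barrier at ωB97M-V/def2-TZVP//B3LYP-D3(BJ)/def2-SVP in the gas phase, in free energy (low modes after Grimme, 1 atm), above the complex of the two partners. Counted from the complex of the two partners the barrier in electronic energy at B3LYP-D3(BJ)/def2-SVP in the gas phase is 8.0 kcal/mol higher than counted from the separated molecules. One caution: in a basis of this size each partner borrows the other's basis functions once the two are close, which lowers the complex and the transition state by a few kcal/mol against the separated molecules (basis-set superposition).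

Where the step leads. The path ends with a reaction energy of -27.9 kcal/mol at ωB97M-V/def2-TZVP//B3LYP-D3(BJ)/def2-SVP in the gas phase, in electronic energy, between the minima at the two ends of the path. Beside it stands a reaction energy of -23.6 kcal/mol at B3LYP-D3(BJ)/def2-SVP in the gas phase, in electronic energy, between the minima at the two ends of the path. Next comes a reaction energy of -33.9 kcal/mol at ωB97M-V/def2-TZVP//B3LYP-D3(BJ)/def2-SVP in the gas phase, in electronic energy, between the separate, relaxed molecules of the two sides. The blind forecast of -27.0 kcal/mol for the reaction energy in electronic energy between the separate, relaxed molecules of the two sides at ωB97M-V/def2-TZVP//B3LYP-D3(BJ)/def2-SVP in the gas phase was 6.9 kcal/mol too high.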